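`COC(=O)CC(C)(C)[C:7]#[CH:1].C[S:4][OH:9]`

To make, C7-H9 and C1-S4, and to break, O9-H9, all in `COC(=O)CC(C)(C)[C:7]#[CH:1].C[S:4][OH:9]>>COC(=O)CC(C)(C)/[CH:7]=[CH:1]/[S@@:4](C)=[O:9]`. The step drawn here, read from left to right, is a syn addition of a sulfenic acid to an alkyne over five centres, giving the vinyl sulfoxide. The alkyne is a terminal one: C1 carries one hydrogen, and C7 is bonded to a quaternary carbon with two methyl groups. That quaternary carbon is linked through a methylene to a methyl ester. The partner is methanesulfenic acid, with a methyl group and O9 on S4, and H9 on O9. H9 goes to the internal alkyne carbon C7, and sulfur goes to the terminal carbon C1. C7-C1 is a triple bond in the alkyne and a double bond in the vinyl sulfoxide. In the product, C7 bears the former H9 and the quaternary carbon, and C1 bears S4 and its own hydrogen. S4 bears its methyl group, C1 and O9, and the sulfur-oxygen link, single in the acid, is drawn double. S4 is drawn as a stereocentre. The chain on C7 and the sulfur on C1 stand trans across the double bond, with H9 and S4 on the same side. The geometries come from B3LYP-D3(BJ)/def2-SVP; the barriers, electronic energies in the gas phase, count from the separated molecules. 14.4 kcal/mol at M06-2X/def2-TZVP, 13.6 kcal/mol at ωB97M-V/def2-TZVP: this step's barrier moves by -0.8 kcal/mol between the two. Computed alike, 338 steps of its class show a median move of -0.6 kcal/mol; between -1.1 kcal/mol and -0.3 kcal/mol fall eight of ten moves: this step lies inside that span. The barrier at ωB97M-V/def2-TZVP of a next step computed alike is estimated by its barrier at M06-2X/def2-TZVP with the class's median added, give or take 0.5 kcal/mol: in the class itself that held for eight of ten or more of the steps. Left as it stands, this step's 14.4 kcal/mol at M06-2X/def2-TZVP lies 0.8 kcal/mol from its barrier at ωB97M-V/def2-TZVP; counting the median in, the sum is 13.8 kcal/mol, the distance 0.2 kcal/mol: within the allowance. The 338 steps counted include this step.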